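`C[C:1]1=[CH:2][CH:7]=[CH:4]C1.N#C[CH:3]=[CH2:6]`

Six carbon atoms make up the ring in which everything happens: C1, C2, C7 and C4 from the diene `CC1=CC=CC1`, and C3 and C6 from the alkene `C=CC#N`. With labels the step is `C[C:1]1=[CH:2][CH:7]=[CH:4]C1.N#C[CH:3]=[CH2:6]>>C[C@:1]12C[C@H:4]([CH:7]=[CH:2]1)[CH2:6][C@@H:3]2C#N`. Reading the drawn structures, C1-C3 forms and C4-C6 forms. C2-C7 rises to a double bond. C1-C2 drops to a single bond, C7-C4 drops to a single bond, and C3-C6 drops to a single bond. C1 carries the methyl group and C3 carries the cyano group, so these two substituted carbons end up as neighbours in the bicyclic product `C[C@]12C=C[C@H](C[C@@H]1C#N)C2`. The transition state located for this step is the endo one.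

For anyone planning around a result like this, the question is plain. How high is the barrier, and what exactly is the quoted number? A single saddle point can carry several values, each correct for its own setting. A convention comes before any value: unless something else is named, an energy here is an electronic energy at ωB97M-V/def2-TZVP on geometries from B3LYP-D3(BJ)/def2-SVP in the gas phase, and a barrier is counted from the separated molecules.

For this cycloaddition the calculation finds a 12.8 kcal/mol barrier in electronic energy above the separated molecules at ωB97M-V/def2-TZVP//B3LYP-D3(BJ)/def2-SVP in the gas phase.

What do other methods make of the very same geometries? Side by side, with the saddle point and the minima on both sides kept as optimised at B3LYP-D3(BJ)/def2-SVP, the barrier in electronic energy above the separated molecules in the gas phase comes to 7.5 kcal/mol at B3LYP-D3(BJ)/def2-SVP, 10.7 kcal/mol at B3LYP-D3(BJ)/def2-TZVP, 9.2 kcal/mol at M06-2X/6-31G(d) and 12.8 kcal/mol at ωB97M-V/def2-TZVP.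

How does each stand against the method that produced the geometries? To begin with, in electronic energy in the gas phase, the change from B3LYP-D3(BJ)/def2-SVP to B3LYP-D3(BJ)/def2-TZVP//B3LYP-D3(BJ)/def2-SVP raises the barrier, counted from the separated molecules, by 3.2 kcal/mol. Next, in electronic energy in the gas phase, the change from B3LYP-D3(BJ)/def2-SVP to M06-2X/6-31G(d)//B3LYP-D3(BJ)/def2-SVP raises the barrier, counted from the separated molecules, by 1.7 kcal/mol.

What happens once a solvent model surrounds the molecules? Four such models were tried on this saddle point, and each gets a sentence of its own. Going from the gas phase to a conductor-like polarizable continuum model of toluene at B3LYP-D3(BJ)/def2-SVP, in electronic energy, moves the barrier, counted from the separated molecules, by 0.2 kcal/mol, which counts as about the same. Going from the gas phase to the SMD (solvation model based on density) continuum model of toluene at B3LYP-D3(BJ)/def2-SVP, in electronic energy, moves the barrier, counted from the separated molecules, by 0.8 kcal/mol, which counts as about the same. Going from the gas phase to a conductor-like polarizable continuum model of acetonitrile at B3LYP-D3(BJ)/def2-SVP, in electronic energy, moves the barrier, counted from the separated molecules, by 0.4 kcal/mol, which counts as about the same. Going from the gas phase to the SMD (solvation model based on density) continuum model of acetonitrile at B3LYP-D3(BJ)/def2-SVP, in electronic energy, moves the barrier, counted from the separated molecules, by 0.0 kcal/mol, which counts as about the same.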